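`c1cncc([SiH2:5][CH2:4][C:2]#[N:8])c1`

Look at what is drawn. Silicon Si5 carries two hydrogens and a pyridine ring, and its fourth bond goes to the methylene carbon C4. On C4 sits the cyano group, with C2 triple-bonded to N8. Write the step out: `c1cncc([SiH2:5][CH2:4][C:2]#[N:8])c1>>c1cncc([SiH2:5][N:8]=[C:2]=[CH2:4])c1`.

As drawn, from left to right, this step is a 1,3 shift of silicon from carbon to nitrogen in alpha-silyl nitriles.

What must change? Si5-N8 is the new bond and Si5-C4 is lost. C4-C2 rises to a double bond, and C2-N8 drops to a double bond.

How hard should this be? The forecaster pictured one concerted shift with silicon bridging the two ends. It reasoned that silicon would bridge readily, so it expected the climb to stay under that of the analogous proton shift. And where should the step end? The forecaster reasoned that the stronger silicon-nitrogen bond should favour the product. It also thought the ketenimine cumulene less stable than a nitrile plus a saturated carbon. It judged that the two effects would nearly cancel, and it expected the product to lie above the reactant.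

Now for the energies. Unless the sentence names something else, read every energy as electronic energy at ωB97M-V/def2-TZVP on geometries from B3LYP-D3(BJ)/def2-SVP in the gas phase and every barrier as measured from the reactant at its lowest located minimum. The calculation finds a barrier of 51.8 kcal/mol at ωB97M-V/def2-TZVP//B3LYP-D3(BJ)/def2-SVP in the gas phase, in electronic energy, above the reactant at its lowest located minimum. The blind forecast of 36.0 kcal/mol for the barrier in electronic energy above the reactant at its lowest located minimum at ωB97M-V/def2-TZVP//B3LYP-D3(BJ)/def2-SVP in the gas phase proved 15.8 kcal/mol too low.

So what do you quote as the barrier? Take in zero-point energy and you have a barrier of 50.4 kcal/mol at ωB97M-V/def2-TZVP//B3LYP-D3(BJ)/def2-SVP in the gas phase, in electronic energy with zero-point energy, above the reactant at its lowest located minimum. Enthalpy comes next, with a barrier of 50.2 kcal/mol at ωB97M-V/def2-TZVP//B3LYP-D3(BJ)/def2-SVP in the gas phase, in enthalpy, above the reactant at its lowest located minimum. Free energy then gives a barrier of 51.0 kcal/mol at ωB97M-V/def2-TZVP//B3LYP-D3(BJ)/def2-SVP in the gas phase, in free energy (harmonic, 1 atm), above the reactant at its lowest located minimum. Change the standard state and you read a barrier of 51.0 kcal/mol at ωB97M-V/def2-TZVP//B3LYP-D3(BJ)/def2-SVP in the gas phase, in free energy (harmonic, 1 M), above the reactant at its lowest located minimum.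

What is the treatment of low modes after Grimme? Each vibration's entropy is placed between that of a harmonic oscillator and that of a free rotor, the softer the vibration the closer to the rotor, while zero-point energy and enthalpy stay harmonic. With that treatment you have a barrier of 50.9 kcal/mol at ωB97M-V/def2-TZVP//B3LYP-D3(BJ)/def2-SVP in the gas phase, in free energy (low modes after Grimme, 1 atm), above the reactant at its lowest located minimum. At the other standard state you have a barrier of 50.9 kcal/mol at ωB97M-V/def2-TZVP//B3LYP-D3(BJ)/def2-SVP in the gas phase, in free energy (low modes after Grimme, 1 M), above the reactant at its lowest located minimum.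

From where do you count? The reactant end of the path is a starting point of its own, and from it you have a barrier of 51.8 kcal/mol at ωB97M-V/def2-TZVP//B3LYP-D3(BJ)/def2-SVP in the gas phase, in electronic energy, above the minimum at the reactant end of the path.

Where does the step lead? The step carries a 10.5 kcal/mol reaction energy at ωB97M-V/def2-TZVP//B3LYP-D3(BJ)/def2-SVP in the gas phase, in electronic energy, between the reactant and the product, each at its lowest located minimum. The path shows a 10.5 kcal/mol reaction energy at ωB97M-V/def2-TZVP//B3LYP-D3(BJ)/def2-SVP in the gas phase, in electronic energy, between the minima at the two ends of the path. The calculation also gives an 8.9 kcal/mol reaction energy at B3LYP-D3(BJ)/def2-SVP in the gas phase, in electronic energy, between the minima at the two ends of the path. The blind forecast of 4.0 kcal/mol for the reaction energy in electronic energy between the reactant and the product, each at its lowest located minimum at ωB97M-V/def2-TZVP//B3LYP-D3(BJ)/def2-SVP in the gas phase proved 6.5 kcal/mol too low.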